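What happens when these two molecules meet, and how high is the climb?

Start with the drawing: `c1csc([C:8]#[N+:3][O-:7])c1.C[C:2](C(F)(F)F)=[CH2:6]>>C[C@@:2]1(C(F)(F)F)[C:8](c2cccs2)=[N:3][O:7][CH2:6]1`. Partner A is `[O-:7][N+:3]#[C:8]c1cccs1`, which bears N3, O7 and C8, and partner B is `[CH2:6]=[C:2](C)C(F)(F)F`, which bears C2 and C6. C8 carries the thiophene ring and is triple-bonded to N3, and N3 is bonded to O7. On the alkene, C2 carries a methyl group and a trifluoromethyl group, while C6 is a plain methylene end. As drawn, from left to right, this step is a 1,3-dipolar cycloaddition of a nitrile oxide to an alkene.

Two bonds form, C8-C2 and O7-C6, so a ring of five atoms closes through C8, N3, O7, C6 and C2. C2-C6 drops to a single bond, and C8-N3 is drawn as a double bond in the product. For what comes next, by bond order is meant the Wiberg bond order in the IAO basis, by charge the IAO charge, at B3LYP-D3(BJ)/def2-SVP.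

Do the two new bonds grow at one pace, or does one of them run ahead? Where does the saddle point lie between the two ends? Does either partner pass electrons to the other?

Begin with the geometry. The saddle point shows 2.28 Å for C8-C2 and 2.15 Å for O7-C6 at the transition state. The closed ring has C8-C2 measuring 1.53 Å at the product end of the path and O7-C6 measuring 1.43 Å. Now the pace of each bond: C8-C2 stands at 28% of its change in bond order at the transition state, and O7-C6 stands at 31% of its change in bond order. O7-C6 and C8-C2 are about equally far along at the transition state, with a synchronicity of 0.96 at the transition state. Along the path O7-C6 and C8-C2 change together, and along the path the bonds change in one stage.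

Next, the position of this structure. The two forming bonds have made 30% of their change in bond order on average at the transition state, and the transition state is early. Among the bonds already present in the partners, the optimised structure has C8-N3 with a bond order of 2.04 at the transition state, C2-C6 with a bond order of 1.57 and O7-N3 with a bond order of 1.40.

As for electrons, the same structure carries a net charge of 0.01 e on partner A at the transition state and a net charge of -0.01 e on partner B at the transition state. On the orbital side, the gap from the HOMO of partner A to the LUMO of partner B at B3LYP-D3(BJ)/def2-SVP, 5.8 eV, is smaller than the gap from the HOMO of partner B to the LUMO of partner A at B3LYP-D3(BJ)/def2-SVP, 6.1 eV.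

That leaves the energies. Energies are given in enthalpy at ωB97M-V/def2-TZVP//B3LYP-D3(BJ)/def2-SVP in the gas phase and a barrier is counted from the separated molecules, unless something else is named. The climb to the saddle point comes out as a barrier of 14.4 kcal/mol at ωB97M-V/def2-TZVP//B3LYP-D3(BJ)/def2-SVP in the gas phase, in enthalpy, above the separated molecules. And where does the step end? The calculation arrives at a -44.1 kcal/mol reaction energy at ωB97M-V/def2-TZVP//B3LYP-D3(BJ)/def2-SVP in the gas phase, in enthalpy, between the separate, relaxed molecules of the two sides.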